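Which bonds have to be made, and which change their order, in `C[c:11]1[n:9][cH:10][cH:5][n:6][n:8]1.CC[C:3](C)=[CH2:7]>>CC[C@@:3]1(C)[C@H:5]2[CH:10]=[N:9][C@:11](C)([N:8]=[N:6]2)[CH2:7]1`? The step drawn here, read from left to right, is a Diels-Alder reaction of an azine with an alkene. The bonds to be made are C11-C7 and C5-C3: C11-C7 forms between a ring carbon of the azine and the methylene end of the alkene, and C5-C3 forms between another ring carbon and the substituted end of the alkene. Seven further bonds change their order.

The azine is `C[c:11]1[n:9][cH:10][cH:5][n:6][n:8]1`, a six-membered ring that runs C11, N9, C10, C5, N6, N8 and back to C11, so it holds three nitrogen atoms and three carbon atoms. C11 stands between N8 and N9 and carries a methyl group; C10 and C5 each carry one hydrogen; N6 and N8 are bonded to each other. Two ring atoms lie between C11 and C5 on either side of the ring: N9 and C10 on one side, N8 and N6 on the other. The alkene is `[CH2:7]=[C:3](C)CC`: C7 carries two hydrogens, and C3 carries a methyl group and an ethyl group.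

In the alkene, C7-C3 drops to a single bond. In the ring, C11-N8 drops to a single bond, N6-C5 drops to a single bond, C11-N9 drops to a single bond and C10-C5 drops to a single bond, while N8-N6 rises to a double bond and N9-C10 rises to a double bond.

The product `CC[C@:3]1(C)[CH2:7][C@:11]2(C)[N:9]=[CH:10][C@H:5]1[N:6]=[N:8]2` is bicyclic: the bridgeheads C5 and C11 are joined by three bridges of two atoms each, namely C3 with C7, N6 with N8, and C10 with N9. C11 keeps its methyl group, C5 keeps its hydrogen, and C3 now bears four carbon substituents.

Counted from the separated molecules; in this class two molecules meet at the saddle point; all at B3LYP-D3(BJ)/def2-SVP in the gas phase, the geometries and harmonic frequencies too. Added here is the change in zero-point energy, the energy that a molecule's vibrations keep even at absolute zero. A correction of +1.8 kcal/mol leads from 17.3 kcal/mol in electronic energy to 19.1 kcal/mol with zero-point energy. 223 reactions of the class are counted: their median correction is +1.8 kcal/mol, and four of five run from +1.5 kcal/mol to +2.1 kcal/mol. What to try on a further reaction of the class: add 1.8 kcal/mol, allow a margin of 0.3 kcal/mol; at least four cases in five stayed inside that. For this reaction the sum is 19.1 kcal/mol, the computed barrier 19.1 kcal/mol: a gap of 0.0 kcal/mol, inside the margin.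

How often such an estimate holds was counted on some computed cases of the class; for further cases it may hold less often.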